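Exam question: how high is the barrier of the step below, and how does that number shift with the level of theory and the medium?

The drawn reaction is `C[C:8]#[N+:5][CH-:6]/[CH:4]=[C:3](/C=O)[CH3:2]>>C/[CH:8]=[N:5]/[CH:6]=[CH:4]\[C:3](C=O)=[CH2:2]`. In the reactant, C2 is a methyl carbon bearing H2, and it is attached to C3, which also carries an aldehyde group. C3 is double-bonded to C4, and C4 is joined to C6, which has the formal negative charge. Next to C6 stands N5 with the formal positive charge, and N5 is triple-bonded to C8, which carries the second methyl group.

As drawn, from left to right, this step is a [1,6] shift of hydrogen from a methyl group, cis to the dipole on the far carbon of the vinyl group, to the nitrile carbon of a C-vinyl nitrile ylide, giving a 2-azatriene.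

The drawing fixes the bond changes. The bond H2-C2 breaks and H2-C8 forms. C2-C3 rises to a double bond, C3-C4 drops to a single bond, and C4-C6 rises to a double bond. N5-C8 goes from triple in the reactant to double in the product, and both formal charges are gone.

What remains open is the saddle point between these two ends. How high is it? How far does the figure move when the same structures are taken to other levels? How far does it move when a continuum medium surrounds them?

Energies are given in electronic energy at ωB97M-V/def2-TZVP//B3LYP-D3(BJ)/def2-SVP in the gas phase and a barrier is counted from the minimum at the reactant end of the path, unless something else is named. For this step the calculation finds a 15.0 kcal/mol barrier at ωB97M-V/def2-TZVP//B3LYP-D3(BJ)/def2-SVP in the gas phase, in electronic energy, above the minimum at the reactant end of the path.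

What do other levels make of the same structures? One set of structures, the saddle point and the minima on both sides as optimised at B3LYP-D3(BJ)/def2-SVP, gives a barrier in electronic energy above the minimum at the reactant end of the path in the gas phase of 13.8 kcal/mol at B3LYP-D3(BJ)/def2-SVP, 13.8 kcal/mol at B3LYP-D3(BJ)/6-31G(d), 16.3 kcal/mol at M06-2X/def2-TZVP, 13.8 kcal/mol at ωB97X-D/def2-SVP and 15.0 kcal/mol at ωB97M-V/def2-TZVP.

Each of these values can now be set beside the value at the level of the geometries. Changing the basis set alone is the first comparison. Set against B3LYP-D3(BJ)/def2-SVP, B3LYP-D3(BJ)/6-31G(d)//B3LYP-D3(BJ)/def2-SVP moves the barrier, counted from the minimum at the reactant end of the path, by 0.0 kcal/mol: the two values count as about the same; both barriers are in electronic energy in the gas phase. Changing the functional alone is the second. Set against B3LYP-D3(BJ)/def2-SVP, ωB97X-D/def2-SVP//B3LYP-D3(BJ)/def2-SVP moves the barrier, counted from the minimum at the reactant end of the path, by 0.0 kcal/mol: the two values count as about the same; both barriers are in electronic energy in the gas phase. The third comparison changes functional and basis set at once. Set against B3LYP-D3(BJ)/def2-SVP, M06-2X/def2-TZVP//B3LYP-D3(BJ)/def2-SVP raises the barrier, counted from the minimum at the reactant end of the path, by 2.5 kcal/mol; both barriers are in electronic energy in the gas phase.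

Last comes the medium: two solvents, each in two continuum models. The barrier, counted from the minimum at the reactant end of the path, moves by 0.8 kcal/mol on the way from the gas phase into a conductor-like polarizable continuum model of toluene, at B3LYP-D3(BJ)/def2-SVP, in electronic energy: the two values count as about the same. In the other model of the same solvent, the barrier, counted from the minimum at the reactant end of the path, rises by 1.3 kcal/mol on the way from the gas phase into the SMD (solvation model based on density) continuum model of toluene, at B3LYP-D3(BJ)/def2-SVP, in electronic energy. The second solvent gets the same pair of models. The barrier, counted from the minimum at the reactant end of the path, rises by 1.6 kcal/mol on the way from the gas phase into a conductor-like polarizable continuum model of acetonitrile, at B3LYP-D3(BJ)/def2-SVP, in electronic energy. In its other model, the barrier, counted from the minimum at the reactant end of the path, rises by 1.9 kcal/mol on the way from the gas phase into the SMD (solvation model based on density) continuum model of acetonitrile, at B3LYP-D3(BJ)/def2-SVP, in electronic energy.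

Where does the step lead? The step has a -14.9 kcal/mol reaction energy at B3LYP-D3(BJ)/def2-SVP in the gas phase, in electronic energy, between the minima at the two ends of the path. It also has a -21.0 kcal/mol reaction energy at ωB97M-V/def2-TZVP//B3LYP-D3(BJ)/def2-SVP in the gas phase, in electronic energy, between the minima at the two ends of the path.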